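`CC[N+:8](=[CH2:3])[O-:2].C[C:6]([N+](=O)[O-])=[CH2:5]>>CC[N:8]1[CH2:3][CH2:5][C@@:6](C)([N+](=O)[O-])[O:2]1`

`COC(=O)C[N+:8](=[CH2:3])[O-:2].C[C:6]([N+](=O)[O-])=[CH2:5]>>COC(=O)C[N:8]1[CH2:3][CH2:5][C@@:6](C)([N+](=O)[O-])[O:2]1`

The two reactions shown share their class: either one, taken from left to right as drawn, is a 1,3-dipolar cycloaddition of a nitrone to an alkene.

One group is changed between the two reactions, the group on N8: an ethyl group in the ethyl member, a (methoxycarbonyl)methyl group in the (methoxycarbonyl)methyl member. In both members the left-hand side holds two molecules. One is the nitrone, in which N8 carries a double bond to the methylene carbon C3, a single bond to the oxygen O2, and the changed group. The other is the alkene, the same in both members, with a methylene end C5 doubly bonded to C6, which bears a methyl group and a nitro group. The right-hand side holds one molecule, a five-membered ring running N8, C3, C5, C6, O2 and back to N8. The ring has two bonds that the left-hand side lacks: C3-C5 and O2-C6 are new. C3-N8 drops to a single bond, and C5-C6 drops to a single bond; the formal charges on N8 and O2 are gone. On each side the changed group sits on N8, an atom whose bonds change. In the (methoxycarbonyl)methyl member a methylene carbon stands between N8 and the ester group.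

The reaction energies compared come from the single level B3LYP-D3(BJ)/def2-SVP, for the gas phase; the four numbers rest on the structures optimised at B3LYP-D3(BJ)/def2-SVP, on which the harmonic frequencies are computed at the same level; right-hand side less left-hand side, taken between the separate, relaxed molecules of the two sides: that is either member's reaction energy; two reaction energies within 1.0 kcal/mol of each other are too close to call; otherwise the more negative one is named as the lower; in the free energies the temperature is 298.15 K and each molecule is an ideal gas at 1 atm; both reactions join two molecules into one; the entropy lost with the free motion of two molecules enters only the free energy, with a plus sign.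

In electronic energy the reaction energy of the ethyl member is -36.0 kcal/mol and that of the (methoxycarbonyl)methyl member -39.7 kcal/mol; the difference comes to 3.7 kcal/mol, and the lower value belongs to the (methoxycarbonyl)methyl member.

In free energy the ethyl member shows a reaction energy of -18.7 kcal/mol, the (methoxycarbonyl)methyl member one of -22.2 kcal/mol, so that the (methoxycarbonyl)methyl member lies 3.5 kcal/mol lower.

Run the (methoxycarbonyl)methyl member's reaction forwards and the ethyl member's backwards, on paper: the energy of that exchange is the (methoxycarbonyl)methyl member's reaction energy less the ethyl member's.

The ethyl member's reaction energy shifts by +17.3 kcal/mol between electronic energy and free energy; the (methoxycarbonyl)methyl member's shifts by +17.5 kcal/mol; with its sign, the difference is -3.7 kcal/mol before and -3.5 kcal/mol after the change, 0.2 kcal/mol apart.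

For this class the count runs over 286 pairs, which draw on 353 reactions: 0.5 kcal/mol is the median size of a difference's change, 17.5 kcal/mol that of a reaction energy's shift; in eight pairs out of ten the change is 1.0 kcal/mol or less; ranking is possible in electronic energy for 195 pairs: in free energy the ranking comes out the same in 174, opposite in none, too close to call in 21; this pair is part of that count.

In the case of one more pair from this class, the difference in electronic energy serves as the estimate in free energy, to within 1.0 kcal/mol eight times out of ten; in 174 of the 195 ranked pairs the lower member stays the same; one reaction energy alone shifts by 17.5 kcal/mol in the median, at least double the 0.5 kcal/mol of a difference; whether the harmonic treatment is right in itself, these counts do not say.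

Carried over unchanged, this pair's difference would be off by 0.2 kcal/mol, within the 1.0 kcal/mol allowed; the (methoxycarbonyl)methyl member stays the lower member, in electronic energy and in free energy.

How often such an estimate holds was counted on some computed cases of the class; for further cases it may hold less often.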